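What changes in this step, bond by bond, and how does its barrier differ between two kinds of calculation?

Let us begin with the groups at the reacting atoms in `CC(=O)N(C)[C@@H:5]1[CH2:11][C@H:2]2[CH:3]=[CH:4][C@@H:1]1[CH:9]=[CH:7]2>>CC(=O)N(C)[CH:5]=[CH2:11].[cH:2]1[cH:3][cH:4][cH:1][cH:9][cH:7]1`. C5 bears one hydrogen and the nitrogen of an amide, and that nitrogen also carries a methyl group and an acetyl group. C11, its neighbour, is a methylene carbon with two hydrogens and no substituent. C1 and C2 are the bridgehead carbons, each with one hydrogen. The step drawn here, read from left to right, is a retro-Diels-Alder loss of an alkene from a bicyclooctadiene to an arene.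

Now take the reactant piece by piece, patiently. Three bridges join C1 and C2: C4 and C3 with a double bond between them, C9 and C7 with a double bond between them, and C5 and C11 with a single bond between them. Any two of these bridges, with the bridgehead carbons, make a six-membered ring as drawn. The amide substituent stands on the saturated bridge, so the two ends of that bridge differ: C5 carries nitrogen and C11 carries hydrogens alone. C3, C4, C7 and C9 each bear one hydrogen.

Two bonds break, C2-C11 and C1-C5, and these are the two links that tie the saturated bridge to the bridgeheads. C5 and C11 stay joined, and C5-C11 rises to a double bond. That gives the alkene `[CH2:11]=[CH:5]N(C)C(C)=O`, with nitrogen and one hydrogen on C5 and two hydrogens on C11. The six remaining carbons make the new benzene ring of `[cH:2]1[cH:3][cH:4][cH:1][cH:9][cH:7]1`, each bearing one hydrogen: C2-C3, C2-C7, C4-C1 and C1-C9 gain double-bond character, and C3-C4 and C9-C7 are no longer isolated double bonds.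

Electronic energies in the gas phase, barriers from the reactant at its lowest located minimum; both levels on geometries from B3LYP-D3(BJ)/def2-SVP. At B3LYP/def2-SVP this step's barrier is 26.5 kcal/mol, at B3LYP-D3(BJ)/def2-SVP 25.6 kcal/mol: a move by -0.9 kcal/mol. Among the 78 steps of its class computed alike the median move is -1.0 kcal/mol; between -1.5 kcal/mol and -0.8 kcal/mol lie eight of ten: this step lies inside that span. The barrier at B3LYP/def2-SVP with the class's median added came within 0.5 kcal/mol of the barrier at B3LYP-D3(BJ)/def2-SVP in eight of ten or more of these steps: allow for as much on a next step of the class. Tried on this step: 25.5 kcal/mol expected, 25.6 kcal/mol found at B3LYP-D3(BJ)/def2-SVP: off by 0.1 kcal/mol, inside the allowance.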